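`c1ccc([C:5]([O:8][CH2:3][CH:6]=[CH2:1])=[S:7])cc1`

C5 carries a phenyl ring, a doubly bonded sulfur S7 and a singly bonded oxygen O8. On O8 sits an allyl group: the methylene carbon C3, then C6, then the terminal alkene carbon C1, which is joined to C6 by a double bond. The atoms S7, C5, O8, C3, C6 and C1 form an open chain in that order. The reaction as drawn is `c1ccc([C:5]([O:8][CH2:3][CH:6]=[CH2:1])=[S:7])cc1>>c1ccc([C:5](=[O:8])[S:7][CH2:1][CH:6]=[CH2:3])cc1`.

Which bonds change? S7-C1 forms and O8-C3 breaks. C5-O8 rises to a double bond and S7-C5 drops to a single bond; C3-C6 rises to a double bond and C6-C1 drops to a single bond. The step drawn here, read from left to right, is a concerted [3,3] rearrangement of an O-allylic thiono compound to the S-allylic thiolo compound. At the transition state S7, C5, O8, C3, C6 and C1 form a ring of six atoms, and its shape is a boat.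

What would one expect from these structures? One would expect the step to be driven by the change of a carbon-sulfur double bond into a carbon-oxygen double bond. The forecaster reasoned that the carbon-oxygen double bond was the far more stable one. It concluded that the step would release much energy, and it expected an early transition state from that. The forecaster argued that sulfur would form its new bond at long distance because it was large and polarizable. O8-C3 should therefore change before S7-C1. The forecaster pictured a single stage through one transition state without an intermediate. It reasoned that a boat would suffer eclipsing interactions and would lack the orbital alignment of a chair, so its barrier should lie above a chair's.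

Now the calculation. Barriers are counted from the minimum at the reactant end of the path; unless something else is named they are given in electronic energy, in the gas phase, at B3LYP-D3(BJ)/def2-SVP. Bond orders are Wiberg bond orders in the IAO basis. Take S7-C1 and O8-C3: at 37% of the stretch of the path in which the bonds change the electronic energy at B3LYP-D3(BJ)/def2-SVP in the gas phase is 27.5 kcal/mol above the minimum at the reactant end of the path, with S7-C1 at 2.54 Å (bond order 0.33), O8-C3 at 1.89 Å (0.43).

How high is the climb? It comes out as a 32.3 kcal/mol barrier in electronic energy above the minimum at the reactant end of the path at ωB97M-V/def2-TZVP//B3LYP-D3(BJ)/def2-SVP in the gas phase. Beside it stands a 27.5 kcal/mol barrier in electronic energy above the minimum at the reactant end of the path at B3LYP-D3(BJ)/def2-SVP in the gas phase. The blind forecast of 28.0 kcal/mol for the barrier in electronic energy above the minimum at the reactant end of the path at B3LYP-D3(BJ)/def2-SVP in the gas phase lies 0.5 kcal/mol over the calculated value and counts as a hit.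

Where does the transition state lie on the way? The transition state comes at 37% of the stretch of the path in which the bonds change. The blind forecast that the transition state would be early does not hold: the two forming and breaking bonds have made 43% of their change in bond order at the transition state, on average: by that measure (under 40% early, over 60% late) it is central; where it lies on the way, in per cent of the stretch, is another measure.

Do S7-C1 and O8-C3 change together or one after the other? At the transition state, O8-C3 is further along than S7-C1. O8-C3 is half changed at 36% of the stretch of the path in which the bonds change, and S7-C1 is half changed at 49% of that stretch. As for the sequence, the blind forecast that O8-C3 would change before S7-C1 along the path has the numbers leaning its way: they put O8-C3 ahead, though not by enough on every measure for a firm call.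

How many stages does the path have? The forecast that the path would run in one stage holds: the path has a single stage.

Then, for S7-C1 and O8-C3, at 96% of the stretch of the path in which the bonds change the electronic energy at B3LYP-D3(BJ)/def2-SVP in the gas phase is 7.6 kcal/mol above the minimum at the reactant end of the path, with S7-C1 at 1.99 Å (bond order 0.89), O8-C3 at 2.44 Å (0.03). At 96% of that stretch the path is not yet at its end: the energy there lies 18.9 kcal/mol above the minimum at the product end of the path. The calculation gives a reaction energy of -11.3 kcal/mol in electronic energy between the minima at the two ends of the path at B3LYP-D3(BJ)/def2-SVP in the gas phase.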